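The reactant `Clc1ccccc1[C:3]1=[CH:9][CH2:1]O[CH2:6]1` holds a five-membered ring with one oxygen in it. A chlorophenyl group sits on C3, with its chlorine on the carbon next to the point of attachment. C3 is joined by a double bond to C9, and C9 carries one hydrogen and no other group. The ring oxygen stands between C1 and C6, so each of these two carbons has the oxygen as a neighbour. C6 is bonded to C3, the carbon with the aryl group. C1 is bonded to C9. Each of C1 and C6 carries two hydrogens, and the names H1 and H6 stand for one on C1 and one on C6.

Across the arrow the whole step reads `Clc1ccccc1[C:3]1=[CH:9][CH2:1]O[CH2:6]1>>Clc1ccccc1-[c:3]1[cH:9][cH:1]o[cH:6]1.[H][H]`. The H1-C1 bond and the C6-H6 bond break, and the H1-H6 bond forms, which gives `[H][H]`. Inside the ring, C1-C9 and C3-C6 gain double-bond character, and C9-C3 drops to a single bond, which leaves `Clc1ccccc1-c1ccoc1`.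

As drawn, from left to right, this step is a loss of dihydrogen from a five-membered ring (a 1,4-elimination across the ring).

What should one expect from these structures alone? The forecaster pictured the electrons moving in a cycle, so a single transition state and one stage would be enough. The forecaster reasoned that the barrier would come from two hydrogens having to leave across the ring at once. It expected the aryl group on C3 to lower that barrier slightly, since C3 would lose no hydrogen.

The asymmetry of the ring gave the forecaster a sequence to propose. The forecaster argued that loosening C6-H6 would build electron density at a position conjugated with the ring double bond and the chlorophenyl ring, but it was mistaken about the chlorophenyl ring, which can delocalise charge from C1 and not from C6. It concluded that this supposedly better stabilised side should lead, with C6-H6 stretching ahead of H1-C1. It judged that the transition state should lie near the middle of the path, because the reaction would be roughly thermoneutral.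

How high is the climb, then? What follows is electronic energy at B3LYP-D3(BJ)/def2-SVP in the gas phase wherever nothing else is named, with each barrier counted from the minimum at the reactant end of the path. The bond orders are of Wiberg's kind, in the IAO basis. The climb comes out as a 49.9 kcal/mol barrier in electronic energy above the minimum at the reactant end of the path at B3LYP-D3(BJ)/def2-SVP in the gas phase. Right beside it stands a 53.3 kcal/mol barrier in electronic energy above the minimum at the reactant end of the path at ωB97M-V/def2-TZVP//B3LYP-D3(BJ)/def2-SVP in the gas phase. The blind forecast of 47.0 kcal/mol for the barrier in electronic energy above the minimum at the reactant end of the path at B3LYP-D3(BJ)/def2-SVP in the gas phase came out 2.9 kcal/mol too low.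

How many stages does the path have? The blind forecast that the path would run in one stage holds: the path has a single stage.

Where on that path does the saddle point stand? The transition state lies at 37% of the stretch of the path in which the bonds change. On the matter of its position, the blind forecast that the transition state would be central holds: judged by how far the bond changes have come, the transition state is central.

Do the two carbon-hydrogen bonds part one after the other? The forecast that C6-H6 would change before H1-C1 along the path does not hold: along the path H1-C1 and C6-H6 change together. At the transition state, H1-C1 and C6-H6 are about equally far along. H1-C1 reaches half of its change at 36% of the stretch of the path in which the bonds change, and C6-H6 reaches half of its change at 38% of that stretch.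

What is there to look at in the molecule beyond the saddle point? The three bonds around the two departing hydrogens carry the story: H1-H6, H1-C1 and C6-H6. At 50% of the stretch of the path in which the bonds change the electronic energy at B3LYP-D3(BJ)/def2-SVP in the gas phase is 46.4 kcal/mol above the minimum at the reactant end of the path, with H1-H6 at 0.90 Å (bond order 0.64), H1-C1 at 1.66 Å (0.26), C6-H6 at 1.63 Å (0.28).

The same three bonds are the ones to read again, towards the far end of the stretch. At 94% of that stretch the energy is 24.5 kcal/mol, with H1-H6 at 0.77 Å (bond order 0.92), H1-C1 at 2.09 Å (0.05), C6-H6 at 2.06 Å (0.05).

At 94% of that stretch the path is not yet at its end: the energy there lies 13.8 kcal/mol above the minimum at the product end of the path. The calculation gives a reaction energy of 10.7 kcal/mol in electronic energy between the minima at the two ends of the path at B3LYP-D3(BJ)/def2-SVP in the gas phase. At this level and between these minima, the reaction is more uphill than the roughly thermoneutral one that the forecaster expected.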